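`C[C:5]1=[C:6](c2ccccc2Cl)[CH2:1][N:9]=[N:8][CH2:4]1`

Which bonds have to be made and broken among C1, C4, C5, C6, N8 and N9 can be read from the labelled reaction: `C[C:5]1=[C:6](c2ccccc2Cl)[CH2:1][N:9]=[N:8][CH2:4]1>>C[C:5]([C:6](c1ccccc1Cl)=[CH2:1])=[CH2:4].[N:9]#[N:8]`. As drawn, from left to right, this step is a retro-Diels-Alder loss of dinitrogen from a 3,6-dihydropyridazine to a diene. The reactant `C[C:5]1=[C:6](c2ccccc2Cl)[CH2:1][N:9]=[N:8][CH2:4]1` is a single six-membered ring, and going round it gives C5, C6, C1, N9, N8, C4 and back to C5. Two of its ring bonds are drawn double: C6-C5 between two carbons and N8-N9 between the two nitrogens. C1 and C4 are methylene carbons, each bearing two hydrogens; C1 is bonded to C6 and N9, and C4 is bonded to C5 and N8. C5 carries a methyl group. C6 carries a chlorophenyl group, with the chlorine on the ring carbon next to the one bonded to C6. N8 and N9 carry no substituent, and each is bonded to its two ring neighbours alone. Two bonds break, C1-N9 and C4-N8, and these are the two links that tie the nitrogens to the carbon frame. Every other change is one of order, on a pair of atoms already bonded in the reactant. C1-C6 rises to a double bond, C5-C4 rises to a double bond, C6-C5 drops to a single bond, and N8-N9 rises to a triple bond. The ring is gone in the products. In the diene `[CH2:4]=[C:5](C)[C:6](=[CH2:1])c1ccccc1Cl`, C1 and C4 are now methylene ends, while the methyl group and the chlorophenyl group stay on C5 and C6. The two nitrogens now bear each other alone, as dinitrogen `N#N`. B3LYP-D3(BJ)/def2-SVP, gas phase, for energies, geometries and harmonic frequencies alike; in this class one molecule passes through the saddle point, and both barriers count from the reactant at its lowest located minimum. Zero-point energy is what a molecule's vibrations keep at absolute zero; a barrier takes in its change from starting point to saddle point. In electronic energy 11.7 kcal/mol, with zero-point energy 9.8 kcal/mol: this reaction's correction comes to -1.9 kcal/mol. 337 reactions of the class are counted: their median correction is -1.8 kcal/mol, and four of five run from -2.0 kcal/mol to -1.6 kcal/mol. Among these reactions a correction of -1.8 kcal/mol brought the electronic barrier to the one with zero-point energy, within a margin of 0.2 kcal/mol, in at least four cases in five. For this reaction the median correction gives 9.9 kcal/mol, the computed barrier 9.8 kcal/mol: a gap of 0.1 kcal/mol, inside the margin.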